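The bonds that have to be made and broken in `O=[c:7]1[o:4][n:3][c:1](-[c:2]2ccc(Oc3ccccc3)s2)[o:9]1>>O=[C:7]=[O:4].c1ccc(Oc2cc[c:2]([N:3]=[C:1]=[O:9])s2)cc1` are these: C2-N3 forms, while C2-C1, N3-O4 and C7-O9 break. Read that list against the drawing with me. The reactant holds a five-membered ring, and the sulfur ring is joined to it through one carbon-carbon bond. C2 is the carbon of the sulfur ring at that bond. It gives up C1 and takes N3 as its new partner. C7 leaves with O4 and its own carbonyl oxygen, as carbon dioxide. C1 and O9 stay on N3. C1-O9 rises to a double bond, and O4-C7 rises to a double bond. As drawn, from left to right, this step is a loss of carbon dioxide from a dioxazolone to an isocyanate (the Lossen type).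

So what is open? How high does this step stand? When someone quotes you "the barrier" of this saddle point, which quantity are they quoting? And how many numbers can one saddle point carry? Let us take them one at a time.

Before any number, fix what you are quoting: the setting, unless another is named: electronic energy, ωB97M-V/def2-TZVP//B3LYP-D3(BJ)/def2-SVP, the gas phase, with a barrier measured from the reactant at its lowest located minimum. The bare electronic energy is where we begin, and the saddle point carries a 43.2 kcal/mol barrier at ωB97M-V/def2-TZVP//B3LYP-D3(BJ)/def2-SVP in the gas phase, in electronic energy, above the reactant at its lowest located minimum. Now add the zero-point energy. What do you get? You get a 40.3 kcal/mol barrier at ωB97M-V/def2-TZVP//B3LYP-D3(BJ)/def2-SVP in the gas phase, in electronic energy with zero-point energy, above the reactant at its lowest located minimum. Seen as a correction, going from electronic energy to electronic energy with zero-point energy at B3LYP-D3(BJ)/def2-SVP in the gas phase lowers the barrier, counted from the reactant at its lowest located minimum, by 2.9 kcal/mol.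

Next comes the enthalpy. The enthalpy of activation is the heat content of the saddle point minus that of the reactant, which means the electronic energy plus the zero-point and thermal terms at the chosen temperature. For this saddle point the calculation gives a 41.0 kcal/mol barrier at ωB97M-V/def2-TZVP//B3LYP-D3(BJ)/def2-SVP in the gas phase, in enthalpy, above the reactant at its lowest located minimum. Quoted as a shift, going from electronic energy to enthalpy at B3LYP-D3(BJ)/def2-SVP in the gas phase lowers the barrier, counted from the reactant at its lowest located minimum, by 2.2 kcal/mol.

Now for free energy, with every mode treated as harmonic. Here the climb comes out as a 39.5 kcal/mol barrier at ωB97M-V/def2-TZVP//B3LYP-D3(BJ)/def2-SVP in the gas phase, in free energy (harmonic, 1 atm), above the reactant at its lowest located minimum. Take the low modes after Grimme, and the saddle point carries a 39.7 kcal/mol barrier at ωB97M-V/def2-TZVP//B3LYP-D3(BJ)/def2-SVP in the gas phase, in free energy (low modes after Grimme, 1 atm), above the reactant at its lowest located minimum. What happens when you swap the standard state? The harmonic treatment then stands at a 39.5 kcal/mol barrier at ωB97M-V/def2-TZVP//B3LYP-D3(BJ)/def2-SVP in the gas phase, in free energy (harmonic, 1 M), above the reactant at its lowest located minimum. With the low modes after Grimme, you read a 39.7 kcal/mol barrier at ωB97M-V/def2-TZVP//B3LYP-D3(BJ)/def2-SVP in the gas phase, in free energy (low modes after Grimme, 1 M), above the reactant at its lowest located minimum.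

Where does the step lead? The step has a -43.5 kcal/mol reaction energy at B3LYP-D3(BJ)/def2-SVP in the gas phase, in electronic energy, between the minima at the two ends of the path. It also has a -38.5 kcal/mol reaction energy at ωB97M-V/def2-TZVP//B3LYP-D3(BJ)/def2-SVP in the gas phase, in electronic energy, between the minima at the two ends of the path.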